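Start with the ring of five reacting atoms at the transition state of this step, `FC(F)(F)[C:2]#[N+:1][O-:5].C[C:8]1=[CH:9]CCCC1=O>>C[C@@:8]12C(=O)CCC[C@@H:9]1[C:2](C(F)(F)F)=[N:1][O:5]2`: C2, N1, O5, C8 and C9. What does each partner bring to that ring? One partner, `[O-:5][N+:1]#[C:2]C(F)(F)F`, brings a chain of three atoms. C2 is joined to N1 by a triple bond, and N1 is joined to O5 by a single bond. As drawn, N1 bears a formal plus charge and O5 a formal minus charge, and C2 carries the trifluoromethyl group. The other partner, `C[C:8]1=[CH:9]CCCC1=O`, brings two atoms, C8 and C9, joined by the double bond of a six-membered carbon ring. C8 bears the methyl group and is bonded to the carbonyl carbon of that ring, while C9 bears one hydrogen.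

Which end of the chain meets which alkene carbon? Read it off the product, `C[C@:8]12[O:5][N:1]=[C:2](C(F)(F)F)[C@H:9]1CCCC2=O`, where C2 is bonded to C9 and O5 is bonded to C8. You can say it in words too: the carbon end of the chain meets the alkene carbon with the hydrogen, and the oxygen end meets the alkene carbon with the methyl group.

What else do you see in the product? N1 and O5 are still bonded to each other, and their formal charges are gone. C8 now has four neighbours: the methyl carbon, the carbonyl carbon, C9 and O5. C9 keeps its hydrogen and has C8, C2 and a ring methylene as neighbours. The carbonyl group and the trifluoromethyl group are drawn the same way on both sides of the arrow. Both C8 and C9 are now shared by the carbon ring and the new ring through O5, N1 and C2. So how high is the barrier to this step?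

Each number in a solvent rests on single points at the gas-phase geometries, in electronic energy at B3LYP-D3(BJ)/def2-SVP, and is set against the gas phase; the barrier is counted from the complex of the two partners; up to 0.5 kcal/mol counts as about the same. For this step the calculation finds a barrier of 12.1 kcal/mol in the gas phase. With the conductor-like model, acetonitrile leaves the barrier unchanged to the tenth of a kcal/mol; toluene leaves it unchanged to the tenth of a kcal/mol: both count as about the same as in the gas phase. With SMD, acetonitrile raises the barrier by 0.2 kcal/mol; toluene raises it by 0.7 kcal/mol: the first counts as about the same as in the gas phase. Between the conductor-like model and SMD the barrier differs most for toluene: by 0.7 kcal/mol, SMD's being the higher. The charges are IAO charges. The labelled atoms are C2, N1 and O5 of the chain and C8 and C9 of the ring double bond, where C2-C9 and O5-C8 form, C2-N1 drops from a triple to a double bond and C9-C8 drops to a single bond. Signs aside, the labelled atoms bear 0.20 e less charge at the transition state than at the reactant end of the path. Take 100 steps computed alike whose labelled atoms bear over 0.10 e less charge, signs aside, at the transition state: acetonitrile in the conductor-like model lowers the barrier in 31 of them, leaves it about the same in 36 and raises it in 33; this step is among the 36 with about the same barrier; in SMD acetonitrile leaves this step's barrier about the same.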